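The bonds to be made and broken can be read from the drawn step `COc1cccc(-c2cccc[c:4]2[N+:1]#[C-:6])c1>>COc1cccc(-c2cccc[c:4]2[C:6]#[N:1])c1`: C4-C6 forms and C4-N1 breaks. C4 is a carbon of one benzene ring. In the reactant, C4 carries N1, which bears a formal positive charge, and C6 is the terminal atom, with a formal negative charge. In the product, C4 carries C6, N1 is the terminal atom, and neither bears a formal charge. N1 and C6 are joined to each other on both sides of the arrow, by a triple bond as drawn. The second benzene ring, with its methoxy group, is attached at the carbon next to C4 and is drawn identically on both sides.

As drawn, from left to right, this step is a rearrangement of an isocyanide to a nitrile.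

How high is the saddle point between these two structures? And how does that figure read when the electronic energy gives way to the other kinds of energy that the calculation supplies? Each number below describes one and the same saddle point.

To fix the convention, energies are given in electronic energy at ωB97M-V/def2-TZVP//B3LYP-D3(BJ)/def2-SVP in the gas phase, unless something else is named, and a barrier is counted from the reactant at its lowest located minimum. On that basis, the step carries a 38.0 kcal/mol barrier in electronic energy above the reactant at its lowest located minimum at ωB97M-V/def2-TZVP//B3LYP-D3(BJ)/def2-SVP in the gas phase.

The zero-point energy is the first correction. Going from electronic energy to electronic energy with zero-point energy at B3LYP-D3(BJ)/def2-SVP in the gas phase lowers the barrier, counted from the reactant at its lowest located minimum, by 1.8 kcal/mol. The calculation then places the step at a 36.2 kcal/mol barrier in electronic energy with zero-point energy above the reactant at its lowest located minimum at ωB97M-V/def2-TZVP//B3LYP-D3(BJ)/def2-SVP in the gas phase.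

Enthalpy is the next kind of energy along the way. Going from electronic energy to enthalpy at B3LYP-D3(BJ)/def2-SVP in the gas phase lowers the barrier, counted from the reactant at its lowest located minimum, by 1.9 kcal/mol. The saddle point then carries a 36.1 kcal/mol barrier in enthalpy above the reactant at its lowest located minimum at ωB97M-V/def2-TZVP//B3LYP-D3(BJ)/def2-SVP in the gas phase.

The free energy of activation is the difference in Gibbs free energy between the transition state and the reactant, the quantity that transition-state theory ties to the rate constant of a step.

For this rearrangement, the computed value is a 36.3 kcal/mol barrier in free energy (harmonic, 1 atm) above the reactant at its lowest located minimum at ωB97M-V/def2-TZVP//B3LYP-D3(BJ)/def2-SVP in the gas phase. Going from electronic energy to free energy (harmonic, 1 atm) at B3LYP-D3(BJ)/def2-SVP in the gas phase lowers the barrier, counted from the reactant at its lowest located minimum, by 1.7 kcal/mol.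

The free energy has two further settings, the treatment of the low modes and the standard state. With the low modes handled after Grimme, the calculation arrives at a 36.3 kcal/mol barrier in free energy (low modes after Grimme, 1 atm) above the reactant at its lowest located minimum at ωB97M-V/def2-TZVP//B3LYP-D3(BJ)/def2-SVP in the gas phase. Going from electronic energy to free energy (low modes after Grimme, 1 atm) at B3LYP-D3(BJ)/def2-SVP in the gas phase lowers the barrier, counted from the reactant at its lowest located minimum, by 1.7 kcal/mol.

The standard state is the last setting to change. Going from electronic energy to free energy (harmonic, 1 M) at B3LYP-D3(BJ)/def2-SVP in the gas phase lowers the barrier, counted from the reactant at its lowest located minimum, by 1.7 kcal/mol. The harmonic treatment at this standard state yields a 36.3 kcal/mol barrier in free energy (harmonic, 1 M) above the reactant at its lowest located minimum at ωB97M-V/def2-TZVP//B3LYP-D3(BJ)/def2-SVP in the gas phase. Going from electronic energy to free energy (low modes after Grimme, 1 M) at B3LYP-D3(BJ)/def2-SVP in the gas phase lowers the barrier, counted from the reactant at its lowest located minimum, by 1.7 kcal/mol. Applying both settings at once, the calculation arrives at a 36.3 kcal/mol barrier in free energy (low modes after Grimme, 1 M) above the reactant at its lowest located minimum at ωB97M-V/def2-TZVP//B3LYP-D3(BJ)/def2-SVP in the gas phase.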